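`COC(=O)C[C@:7]1([C:8](C)=O)[CH:6]=[CH:9][CH:2]=[CH:1]1>>COC(=O)C[C:7]1=[CH:1][CH:2]=[CH:9][C@@H:6]1[C:8](C)=O`

`CCC[C@@:7]1([C:8](C)=O)[CH:6]=[CH:9][CH:2]=[CH:1]1>>CCC[C:7]1=[CH:1][CH:2]=[CH:9][C@H:6]1[C:8](C)=O`

As drawn, from left to right, either reaction is a [1,5]-sigmatropic shift of an acyl group around a cyclopentadiene ring.

The single change between the two structures is the group on C7: a (methoxycarbonyl)methyl group in the (methoxycarbonyl)methyl member, a propyl group in the propyl member. The rest of the two drawings is identical. Each reactant is a cyclopentadiene, a five-membered carbon ring with two double bonds, C6-C9 and C2-C1, and one saturated ring carbon, C7. Besides the varied group, C7 carries an acetyl group, bound through its carbonyl carbon C8. In both members the C8-C6 bond forms and the C8-C7 bond breaks, in the same step, and C6 is a ring neighbour of C7. C6-C9 drops to a single bond and C2-C1 drops to a single bond, while C7-C1 rises to a double bond and C9-C2 rises to a double bond. The varied group sits directly on C7, the atom that gives up its bond to C8, and it keeps its own bond to that atom. Each product is again a cyclopentadiene. Its saturated ring carbon is now C6, which holds the acetyl group and one hydrogen, and the varied group stands on C7, now a double-bonded ring carbon.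

A barrier means, for both members, the height above the reactant at its lowest located minimum; both kinds of energy rest on the geometries computed at B3LYP-D3(BJ)/def2-SVP, and the harmonic frequencies are computed there too; gaps of 1.0 kcal/mol or less are left uncalled; the barriers are given at B3LYP-D3(BJ)/def2-SVP, in the gas phase, all of them; a free energy here means 298.15 K and an ideal gas at 1 atm for every molecule.

The (methoxycarbonyl)methyl member's barrier stands at 20.3 kcal/mol and the propyl member's at 18.8 kcal/mol in electronic energy: the propyl member has the lower barrier, by 1.5 kcal/mol.

The (methoxycarbonyl)methyl member comes to a barrier of 20.1 kcal/mol in free energy, the propyl member to one of 18.5 kcal/mol, a gap of 1.6 kcal/mol with the propyl member as the lower.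

The change from electronic energy to free energy moves the (methoxycarbonyl)methyl member's barrier by -0.2 kcal/mol and the propyl member's by -0.3 kcal/mol; taken as the propyl member's barrier less the (methoxycarbonyl)methyl member's, the gap is -1.5 kcal/mol in electronic energy and -1.6 kcal/mol in free energy, a move of 0.1 kcal/mol.

Among 155 counted pairs that 129 reactions of the class form, a barrier's move has a median size of 0.6 kcal/mol, a gap's move one of 0.5 kcal/mol, and eight of ten gaps move by no more than 1.0 kcal/mol; counted over the 65 pairs whose gap is called in electronic energy: the same order in free energy in 55, the other order in none, too close to call in 10; this pair is among those counted.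

As for a further pair of this class, the gap in electronic energy carries over to free energy as it is, within 1.0 kcal/mol in eight cases of ten; a barrier by itself moves by 0.6 kcal/mol in the median, more than a gap (0.5 kcal/mol) but less than twice as far; these numbers are on the change of the kind of energy alone, not on how true the harmonic treatment is.

This pair's gap moves by 0.1 kcal/mol, within the allowance of 1.0 kcal/mol; the pair's order holds: the propyl member has the lower barrier in electronic energy and in free energy.

How often such an estimate holds was counted on some computed cases of the class; for further cases it may hold less often.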